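`COC(=O)[C:2](C)=[N+:7]=[N-:4].CC(C)C[C:3]#[CH:9]`

Student: Which atoms take part when this diazo compound meets this alkyne, and what happens to them?

Tutor: Start with the ring of five atoms in which the bonds change: C2, N7, N4, C9 and C3. Here is the reaction as drawn, with those labels on the atoms: `COC(=O)[C:2](C)=[N+:7]=[N-:4].CC(C)C[C:3]#[CH:9]>>COC(=O)[C@@:2]1(C)[N:7]=[N:4][CH:9]=[C:3]1CC(C)C`. The step drawn here, read from left to right, is a 1,3-dipolar cycloaddition of a diazo compound to an alkyne.

Read the left side slowly. C2 carries the ester group and a methyl group, and a double bond joins it to N7. N7 bears a formal plus charge, and N4, the outer nitrogen, bears a formal minus charge. In the other molecule, C3 and C9 share the triple bond; C9 carries the terminal hydrogen, and C3 carries the branched alkyl chain.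

Now set the two sides next to each other. Two bonds form: C2-C3 and N4-C9. C2-N7 drops to a single bond. C3-C9 is drawn triple on the left and double on the right. The product has a five-membered ring holding a nitrogen-nitrogen double bond and a carbon-carbon double bond, and C2 keeps its ester and methyl groups, now as a ring carbon with four different neighbours.

The drawing names the bonds and leaves their path open. For the numbers on that path, energies are given in electronic energy at B3LYP-D3(BJ)/def2-SVP in the gas phase and a barrier is counted from the complex of the two partners, unless something else is named, and bond orders are Wiberg bond orders in the IAO basis.

Where does the transition state lie? The transition state lies at 35% of the stretch of the path in which the bonds change. Look at C2-C3 and N4-C9 there. 35% into the stretch of the path in which the bonds change, the electronic energy at B3LYP-D3(BJ)/def2-SVP in the gas phase stands at 21.5 kcal/mol above the complex of the two partners; C2-C3 is 2.29 Å long (bond order 0.28), N4-C9 is 2.17 Å long (0.32).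

How high is that barrier? The calculation gives a barrier of 21.5 kcal/mol in electronic energy above the complex of the two partners at B3LYP-D3(BJ)/def2-SVP in the gas phase. Next to it stands a barrier of 23.8 kcal/mol in electronic energy above the complex of the two partners at ωB97M-V/def2-TZVP//B3LYP-D3(BJ)/def2-SVP in the gas phase.

How far along their change do C2-C3 and N4-C9 stand at the transition state? At the transition state the two forming bonds stand, on average, at 29% of their change in bond order; under 40% counts as early and over 60% as late, so it is early; the per cent of the stretch measures something else, the place on the way. Along the path the bonds change in one stage. At the transition state the ester group on C2 stands s-trans: the oxygen of its carbonyl group lies on the side of its bond to C2 away from the double bond C2-N7.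

Keep your eye on C2-C3 and N4-C9 once more. 99% into the stretch of the path in which the bonds change, the electronic energy at B3LYP-D3(BJ)/def2-SVP in the gas phase stands at 30.0 kcal/mol below the complex of the two partners; C2-C3 is 1.61 Å long (bond order 0.93), N4-C9 is 1.52 Å long (1.04). The point at 99% of that stretch is not the path's end: its energy stands 8.3 kcal/mol above the minimum at the product end of the path. The step carries a reaction energy that comes to -38.3 kcal/mol in electronic energy between the minima at the two ends of the path at B3LYP-D3(BJ)/def2-SVP in the gas phase.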